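The forecaster could see the drawn structures, the list of bonds that change, and the method and medium that the calculation would use. No computed length, bond order, charge or energy was available to it. The reaction is `O[CH:6]([C-:8]=[NH2+:9])[CH3:3]>>[CH4:3].O[C:6]#[C:8][NH2:9]`. In the reactant `O[CH:6]([C-:8]=[NH2+:9])[CH3:3]`, C6 carries four substituents: a hydroxyl group, the hydrogen H6, the methyl carbon C3 and the formally negative carbon C8, which is drawn with a double bond to the formally positive nitrogen N9. On the product side stand two molecules, methane `[CH4:3]` and `O[C:6]#[C:8][NH2:9]`. Between these pictures C3-C6 breaks, C6-H6 breaks and C3-H6 forms. The three reacting atoms C3, C6 and H6 make up a ring of three atoms at the transition state.

The forecaster reasoned that so tight a three-centre arrangement would force the migrating hydrogen into a strongly bent position. It reasoned further that a carbon-carbon single bond would have to be given up with only weak support from the developing triple bond. In the forecaster's view the hydroxyl and amino groups would help the product, but it mistakenly thought that neither would stabilise the partial positive character developing at C6; a hydroxyl group does stabilise positive charge on its own carbon, through an oxygen lone pair. A high barrier was therefore expected, above that of ordinary polar eliminations. On geometry, the forecaster argued that the bond to the methyl carbon should be largely severed before that carbon could accept the hydrogen. The forecaster pictured C3-C6 as strongly lengthened at the transition state, and it pictured C6-H6 as clearly stretched there. The forecaster concluded that the geometry should look like the product fragments, so that the transition state would be late.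

The RGD1 data set gives the saddle point and the energies: electronic energies at B3LYP-D3/TZVP in the gas phase, each side as the set optimised it, each molecule on its own. Ours, on the set's geometries, are the bond orders (Wiberg, IAO basis) and the IAO charges, at B3LYP-D3(BJ)/def2-SVP. The set assigned the saddle point to this reaction with a trained classifier, and it reports no path followed from it at a DFT level.

The geometry of the three-membered array comes first. The calculation gives C3-H6 at 1.34 Å and C6-H6 at 1.23 Å and C3-C6 at 2.17 Å at the transition state. For the two bonds to the hydrogen, C3-H6 at the transition state, 1.34 Å, is longer than C6-H6, 1.23 Å. The bond orders describe the same ring: the calculation gives C3-H6 with a bond order of 0.38 at the transition state, and the bond order of C3-C6 at the transition state, 0.41, is smaller than that of C6-H6, 0.55. The carbon-carbon and carbon-nitrogen bonds beside the ring have their own values, with C6-C8 with a bond order of 1.52 at the transition state and N9-C8 with a bond order of 1.44. The next question is how each bond stands between its reactant and product values. On the two bonds to hydrogen: C3-H6 has made 39% of its change in bond order at the transition state, and C6-H6 has made 40% of its change in bond order. On the bond to the methyl group: C3-C6 has made 59% of its change in bond order. For the two breaking bonds, at the transition state, C3-C6 is further along than C6-H6. As an overall figure, on average the three forming and breaking bonds stand at 46% of their change in bond order at the transition state, and the calculation also gives a synchronicity of 0.86 at the transition state. The charges on the ring atoms come out as a charge of -0.44 e on C3 at the transition state, a charge of 0.19 e on H6 and a charge of 0.00 e on C6.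

With the geometry described, the energies can be stated. The calculation gives a barrier above the reactant that comes to 72.1 kcal/mol. For the two sides it gives a reaction energy of 15.8 kcal/mol. The back reaction of methane with the alkyne has a 56.2 kcal/mol reverse barrier above the separate products.

The verdicts go item by item. On the carbon-carbon distance: the blind forecast of 2.15 Å for C3-C6 at the transition state came out 0.02 Å too short, which counts as a hit. On the carbon-hydrogen distance: the forecast of 1.35 Å for C6-H6 came out 0.12 Å too long, which counts as a hit. On the height of the saddle point: the blind forecast of 55.0 kcal/mol for the barrier came out 17.1 kcal/mol too low. On its position: the blind forecast that the transition state would be late does not hold: this is a central transition state.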